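In `CC(C)O[C:10]([CH-:5][N+:8]#[C:3]C)=[C:7](C)[CH3:1]>>CC(C)O/[C:10](=[CH:5]/[N:8]=[CH:3]/C)[C:7](C)=[CH2:1]`, the bond to be made is H1-C3 and the bond to be broken is H1-C1. As drawn, from left to right, this step is a [1,6] shift of hydrogen from a methyl group, cis to the dipole on the far carbon of the vinyl group, to the nitrile carbon of a C-vinyl nitrile ylide, giving a 2-azatriene. The reactant `C[C:3]#[N+:8][CH-:5][C:10](OC(C)C)=[C:7](C)[CH3:1]` is a neutral molecule with two formal charges: N8 carries the positive one, and C5, a carbon with one hydrogen, carries the negative one. N8 is triply bonded to C3, and C3 carries a methyl group. C5 is bonded to C10, which carries an isopropoxy group through its oxygen and is doubly bonded to C7. C7 carries two methyl groups; one of them is C1, with H1 among its three hydrogens. The product `[CH2:1]=[C:7](C)/[C:10](=[CH:5]\[N:8]=[CH:3]\C)OC(C)C` is an uncharged open chain of six heavy atoms, running from C1 through C7, C10, C5 and N8 to C3, with three double bonds. H1 passes from C1 to C3, the two atoms at the opposite ends of that chain. C1-C7 rises to a double bond, and C1 is a methylene end with two hydrogens. C10-C5 also rises to a double bond, whereas C7-C10 drops to a single bond. The triple bond at N8 appears as a double bond to C3, which carries the former H1 beside its methyl group. The formal charges on N8 and C5 are gone. Electronic energies in the gas phase are used throughout; one set of geometries, optimised at B3LYP-D3(BJ)/def2-SVP, serves both levels; reaction energies are differences between the reactant and the product, each at its lowest located minimum. The reaction energy of this step is -23.2 kcal/mol at B3LYP-D3(BJ)/def2-SVP, -26.2 kcal/mol at ωB97M-V/def2-TZVP: the reaction energy shifts by -3.0 kcal/mol. Among the 166 steps counted for this class, the median shift is -4.0 kcal/mol, with eight of ten between -5.5 kcal/mol and -2.6 kcal/mol; this step is not among those counted; it lies inside that span. For a further step of this class, take 4.0 kcal/mol off its reaction energy at B3LYP-D3(BJ)/def2-SVP to estimate the one at ωB97M-V/def2-TZVP, usually to within 1.5 kcal/mol, that span's farthest reach from its median; it is the shift's spread that the margin measures: how near either level comes to the true value is another matter. Applied to this step, the rule turns -23.2 kcal/mol into -27.2 kcal/mol (less 4.0 kcal/mol); at ωB97M-V/def2-TZVP the calculation gives -26.2 kcal/mol, a gap of 1.0 kcal/mol, inside the margin; the rule aside, 3.0 kcal/mol separates the value at B3LYP-D3(BJ)/def2-SVP from the value at ωB97M-V/def2-TZVP.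

How often such an estimate holds was counted on some computed cases of the class; for further cases it may hold less often.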